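`C[CH2:3][OH:8].FC(F)[C:4](c1ccncc1)=[O:5]>>C[CH:3]=[O:8].FC(F)[C@H:4](c1ccncc1)[OH:5]`

`C[CH2:3][OH:8].COc1ccccc1[C:4](C(F)F)=[O:5]>>C[CH:3]=[O:8].COc1ccccc1[C@H:4](C(F)F)[OH:5]`

The two reactions drawn here belong to one class: read from left to right, each is an uncatalysed transfer of two hydrogens from an alcohol to a carbonyl group.

The single change between the two structures is the group on C4: a 4-pyridyl ring in the 4-pyridyl member, a 2-methoxyphenyl ring in the 2-methoxyphenyl member. In each case the ring is bonded directly to C4 through one ring carbon, and C4 is an atom that takes on a new bond in the reaction. In the 4-pyridyl member the six-membered ring holds one nitrogen, opposite the carbon attached to C4. In the 2-methoxyphenyl member the six-membered ring is all carbon, and a methoxy group stands on the ring carbon next to the one attached to C4. Everything else is common to both members. The alcohol is ethanol, in which C3 carries a methyl group, H3 and the hydroxyl oxygen O8, and O8 carries H8. The carbonyl partner is a ketone: C4 is double-bonded to O5 and also bears a difluoromethyl group. Two bonds break, H3-C3 and O8-H8, and two form, H3-C4 and H8-O5. C3-O8 rises to a double bond, and C4-O5 drops to a single bond. The products are acetaldehyde, with C3 double-bonded to O8, and a secondary alcohol, in which C4 carries the former H3, the hydroxyl oxygen O5 with the former H8, the difluoromethyl group and the ring of the member concerned.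

Both kinds of energy are computed on one set of geometries, optimised at B3LYP-D3(BJ)/def2-SVP, with the harmonic frequencies from there; both members' barriers are counted from the separated molecules; a gap is called only where it is larger than 1.0 kcal/mol; all barriers here come from one level, B3LYP-D3(BJ)/def2-SVP, in the gas phase; the free energies are for 298.15 K, each molecule taken as an ideal gas at 1 atm; two freely moving molecules have become one body at the saddle point, which trades translation and rotation for vibration, and the free energy counts this trade where the electronic energy does not.

The 4-pyridyl member's barrier stands at 16.9 kcal/mol and the 2-methoxyphenyl member's at 15.9 kcal/mol in electronic energy, a gap of 1.0 kcal/mol: too close to call.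

For the 4-pyridyl member the barrier in free energy is 26.1 kcal/mol, for the 2-methoxyphenyl member it is 25.0 kcal/mol, a gap of 1.1 kcal/mol with the 2-methoxyphenyl member as the lower.

From electronic energy to free energy the 4-pyridyl member's barrier moves by +9.2 kcal/mol and the 2-methoxyphenyl member's by +9.1 kcal/mol; the gap between the two, counted as the 2-methoxyphenyl member's barrier less the 4-pyridyl member's, changes from -1.0 kcal/mol to -1.1 kcal/mol, by 0.1 kcal/mol.

Among 257 counted pairs that 234 reactions of the class form, a barrier's move has a median size of 9.8 kcal/mol, a gap's move one of 0.5 kcal/mol, and eight of ten gaps move by no more than 0.9 kcal/mol; where the gap is called in electronic energy, in 139 pairs, the order holds in free energy in 113, turns in none and is too close to call in 26; the class's count takes in this pair too.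

With a further pair of the class in view, the gap in free energy is estimated as the gap in electronic energy, plus or minus 0.9 kcal/mol in eight cases of ten; a barrier by itself moves by 9.8 kcal/mol in the median, at least twice as far as a gap (0.5 kcal/mol); these numbers are on the change of the kind of energy alone, not on how true the harmonic treatment is.

This pair's gap moves by 0.1 kcal/mol, within the allowance of 0.9 kcal/mol; in electronic energy the two are too close to call; in free energy the 2-methoxyphenyl member has the lower barrier.

How often such an estimate holds was counted on some computed cases of the class; for further cases it may hold less often.

Outside that comparison, on the same geometries, the more reliable ωB97M-V/def2-TZVP gives electronic barriers of 25.9 kcal/mol for the 4-pyridyl member and 24.6 kcal/mol for the 2-methoxyphenyl member.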